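Look at the reaction as drawn, `O=[S@:7]1[CH2:5][C:2](c2ccncc2)=[CH:3][CH2:4][O:8]1>>O=[S:7]=[O:8].c1cc([C:2](=[CH2:5])[CH:3]=[CH2:4])ccn1`: which bonds among C5, S7, C4 and O8 have to be broken, and what has to be made in their place? As drawn, from left to right, this step is a retro-hetero-Diels-Alder loss of sulfur dioxide from a sultine to a diene.

Begin with the reactant, `O=[S@:7]1[CH2:5][C:2](c2ccncc2)=[CH:3][CH2:4][O:8]1`. What is in its ring? Six atoms as drawn: S7, C5, C2, C3, C4 and O8. S7 is drawn as a stereocentre; inside the ring it is bonded to C5 and O8, and outside the ring it carries one oxygen by a double bond. C5 and C4 are both methylene carbons. C3 carries one hydrogen and is double-bonded to C2. C2 carries a pyridine ring, attached through the carbon opposite the ring nitrogen, and none of the bonds of that pyridine ring changes.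

Now the changes. You break two bonds: C5-S7 and C4-O8. Does a link appear between two atoms that were unbonded? None does: what you make is bond order on links that are already there. C5-C2 rises to a double bond, C3-C4 rises to a double bond and O8-S7 rises to a double bond, while C2-C3 drops to a single bond. What comes out? Two molecules, `O=[S:7]=[O:8]` and `[CH2:4]=[CH:3][C:2](=[CH2:5])c1ccncc1`. The six-membered ring is gone: C5 and C4 are now the methylene ends of the diene, the pyridine ring stands on C2, and S7 bears two doubly bonded oxygens, O8 and the one it carried in the reactant. At the saddle point the reacting atoms form a ring of six atoms, and the shape is exo.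

Geometries from B3LYP-D3(BJ)/def2-SVP; on them electronic energies in the gas phase, barriers from the reactant at its lowest located minimum. From B3LYP-D3(BJ)/def2-SVP to ωB97M-V/def2-TZVP this step's barrier goes from 21.5 kcal/mol to 25.9 kcal/mol: by +4.4 kcal/mol. In its class, 82 steps computed alike, the same change comes to +5.3 kcal/mol in the median and to between +3.5 kcal/mol and +8.0 kcal/mol in eight of ten: this step lies inside that span. In eight of ten or more of these steps the class's median, added to the barrier at B3LYP-D3(BJ)/def2-SVP, gave the barrier at ωB97M-V/def2-TZVP to within 2.7 kcal/mol: on a next step of the class computed alike allow for that much. On this step itself 21.5 kcal/mol with the median added gives 26.8 kcal/mol, 0.9 kcal/mol from the 25.9 kcal/mol at ωB97M-V/def2-TZVP: within that allowance; with nothing added the two barriers lie 4.4 kcal/mol apart; this step is itself among the 82 steps counted.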